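A: The step as drawn is `CC(C)C/[CH:5]=[CH:6]\[O:9][CH2:1][CH:4]=[CH2:7]>>CC(C)C[C@H:5]([CH2:7][CH:4]=[CH2:1])[CH:6]=[O:9]`. In the reactant, C5 carries the isobutyl group and one hydrogen, and C6 carries one hydrogen and the ether oxygen O9.

B: And what stands on the other side of O9?

A: O9 is joined to C1, a methylene carbon. C1 is joined to C4, which carries one hydrogen, and C4 is double-bonded to C7, the methylene end of that arm. So the reactant is an ether with two carbon arms: an allyl arm on one side, and on the other an alkenyl arm that bears the isobutyl group.

B: Which double bonds does it hold?

A: Two: C5-C6 and C4-C7. As drawn, the isobutyl group and O9 stand on the same side of C5-C6. The atoms C5, C6, O9, C1, C4 and C7 make an open chain of six, with C5 and C7 at its ends. Neither drawn structure holds a ring, and neither carries a formal charge.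

B: What does the product hold?

A: C5 bears four different groups: a hydrogen, the isobutyl group, C6 and C7. C6 and O9 now make an aldehyde group. C7 starts a new allyl arm, and C1 is its methylene end.

B: Then which bonds must change?

A: C5-C7 forms and O9-C1 breaks. C6-O9 rises to a double bond, and so does C1-C4. C5-C6 drops to a single bond, and so does C4-C7.

B: What shape do those atoms take at the saddle point?

A: There the reacting atoms form a ring of six atoms, a boat.

B: Energies are electronic, at B3LYP-D3(BJ)/def2-SVP; the barrier is counted from the minimum at the reactant end of the path; each number in a solvent rests on single points at the gas-phase geometries and is set against the gas phase; 0.5 kcal/mol or less counts as about the same.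

A: The calculation finds a barrier of 30.5 kcal/mol in the gas phase.

B: In acetonitrile the conductor-like model lowers the barrier by 1.2 kcal/mol and SMD lowers it by 0.8 kcal/mol.

A: In toluene the conductor-like model lowers the barrier by 0.6 kcal/mol and SMD lowers it by 0.5 kcal/mol: the second counts as about the same as in the gas phase.

B: Of the two solvents in the conductor-like model, acetonitrile gives the lower barrier, by 0.6 kcal/mol.

A: By charge is meant the IAO charge.

B: The labelled atoms as drawn are C5, C6, O9, C1, C4 and C7: C5-C7 forms, O9-C1 breaks, C6-O9 and C1-C4 rise to double bonds, and C5-C6 and C4-C7 drop to single bonds.

A: At the transition state the labelled atoms bear 0.21 e more charge, signs aside, than at the reactant end of the path.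

B: In every 100 of the 2,962 steps computed alike whose labelled atoms bear over 0.10 e more charge, signs aside, at the transition state, acetonitrile in the conductor-like model lowers the barrier in 71, raises it in 9 and leaves it about the same in 20: this step belongs to the 71 with the lower barrier; in SMD acetonitrile lowers this step's barrier.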